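`C=C[C:9]12O[N:2]1[C:6](N)=[CH:7]2`

Let us start with the small ring of the transition state: C9, N2 and the oxygen between them. In the reactant `C=C[C:9]12O[N:2]1[C:6](N)=[CH:7]2` these three atoms close a three-membered ring, and C9 and N2 also belong to a four-membered ring with C6 and C7. C9 carries the vinyl group, C6 the amino group. The product is `C=C[c:9]1o[n:2][c:6](N)[cH:7]1`, a five-membered ring in which the oxygen still links C9 and N2. The shared bond C9-N2 breaks. Around it the double bonds are redrawn: C9-C7 rises to a double bond, C6-C7 drops to a single bond, C6-N2 rises to a double bond.

How high is the barrier to opening that bond, and what does such a height come to in time?

Before any energy we fix our convention: the level is ωB97M-V/def2-TZVP//B3LYP-D3(BJ)/def2-SVP in the gas phase and the energies are given in free energy (low modes after Grimme, 1 M), unless something else is named; a barrier is counted from the minimum at the reactant end of the path. For the opening of the bicycle the calculation finds a barrier of 17.3 kcal/mol in free energy (low modes after Grimme, 1 M) above the minimum at the reactant end of the path at ωB97M-V/def2-TZVP//B3LYP-D3(BJ)/def2-SVP in the gas phase.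

Now, what do we turn this into? A rate constant here is what transition state theory gives for a free-energy barrier at one stated temperature, for a molecule in the gas phase. A half-life is the time after which half of the starting molecules are left at that rate constant.

Transition state theory then hands us an Eyring rate constant of 1.4 x 10^-7 s-1 at 195 K (-78 °C), from the free energy (low modes after Grimme, 1 M) barrier carried to that temperature. That rate constant yields a half-life of 56.4 d at 195 K (-78 °C), from the free energy (low modes after Grimme, 1 M) barrier carried to that temperature. Such a time is measured in weeks. On the temperature scale we can also mark a temperature of -42 °C at which the half-life comes to one hour.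

We keep one caution on the board beside these figures.

None of these times is sharper than the barrier behind it, and a barrier at this level may be off by 3 to 5 kcal/mol, which at room temperature is a factor of about 160 to 4,600 in rate.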